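`C[S@:3](=O)[O:7][CH2:5][C:9](Cc1ccccc1)=[CH2:4]`

You have to make C4-S3 and break C5-O7 in this reaction: `C[S@:3](=O)[O:7][CH2:5][C:9](Cc1ccccc1)=[CH2:4]>>C[S@@:3](=O)([CH2:4][C:9](Cc1ccccc1)=[CH2:5])=[O:7]`. The step drawn here, read from left to right, is a [2,3] rearrangement of an allyl sulfinate to an allyl sulfone. What do you have on the left? A sulfinate ester. S3 carries a methyl group, a doubly bonded oxygen and O7, which links it by single bonds to the methylene carbon C5. C5 is attached to C9, and C9 carries a benzyl group and a double bond to the terminal methylene carbon C4. And on the right? A sulfone, with four atoms bonded to S3 where the left side has three: the methyl carbon, two doubly bonded oxygens, one of them O7, and C4. What happens to the bonds between the other reacting atoms? O7-S3 rises to a double bond, C9-C5 rises to a double bond, and C4-C9 drops to a single bond. C5 ends as the terminal methylene carbon of the product, and C4 as the methylene carbon bonded to S3. How many atoms make up the reacting set? Five: at the transition state S3, O7, C5, C9 and C4 form a ring of five atoms. Both levels are run on one set of geometries, from B3LYP-D3(BJ)/def2-SVP; a reaction energy is the difference between the reactant and the product, each at its lowest located minimum; all energies are electronic energies in the gas phase. The reaction energy of this step is -10.0 kcal/mol at M06-2X/def2-TZVP, -11.9 kcal/mol at ωB97M-V/def2-TZVP: the reaction energy shifts by -1.9 kcal/mol. In this class, with 97 steps counted, the shift has its median at -2.1 kcal/mol; -2.4 kcal/mol to -1.8 kcal/mol holds eight of ten; this step, one of those counted, lies inside that span. As to a further step of the class, its reaction energy at M06-2X/def2-TZVP less 2.1 kcal/mol stands for the one at ωB97M-V/def2-TZVP; the margin is 0.3 kcal/mol (how far the span above reaches from its median); that margin is on the change of level alone. Worked on this step, -10.0 kcal/mol less 2.1 kcal/mol makes -12.1 kcal/mol; at ωB97M-V/def2-TZVP the calculation gives -11.9 kcal/mol; 0.2 kcal/mol apart, inside the margin.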